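`[H]/N=[C:7](\[CH:2]=[CH:4]\N)[N:1](C)C`

On C7 of the reactant sit a dimethylamino group, whose nitrogen is N1, and an imine nitrogen bearing one hydrogen; next to C7 stands C2, joined by a double bond to C4, and C4 bears an amino group. C2 and C4 each carry one hydrogen, and the reactant is a neutral open chain with no ring: `[H]/N=[C:7](\[CH:2]=[CH:4]\N)[N:1](C)C>>[H]/N=[C:7]1\[CH-:2][C@@H:4](N)[N+:1]1(C)C`. In this step, as in every member of its class, a carbon-nitrogen bond forms and a carbon-carbon double bond becomes a single bond; the members are steps that start from one molecule, all from a public data set and recomputed here. For the class it counts which bonds change and which of them share an atom, nothing else in the molecule; no member has more than 10 non-hydrogen atoms.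

Which atoms become bonded? N1 is bonded to C7 and to two methyl groups, and its new partner is C4, the carbon of the double bond that bears the amino group. The N1-C4 bond forms, and C2-C4 drops to a single bond.

What does the new bond make? N1 and C4 are the two ends of the chain N1, C7, C2, C4, so a ring closes. The product holds a four-membered ring of these four atoms.

What does each atom bear in the product? N1 has four bonds to carbon and a formal positive charge. C2, still with its one hydrogen, has a formal negative charge. C4 is a stereocentre bearing hydrogen, the amino group, N1 and C2. Both formal charges lie in the ring, and the product is neutral overall.

Counted from the minimum at the reactant end of the path: electronic energies, gas phase, geometries from B3LYP-D3(BJ)/def2-SVP throughout.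

At M06-2X/def2-TZVP this step's barrier is 41.8 kcal/mol, at ωB97M-V/def2-TZVP 41.1 kcal/mol: a move by -0.7 kcal/mol. Of its class 96 steps are computed alike: for them that move has a median of -1.2 kcal/mol, and eight of ten lie between -2.0 kcal/mol and 0.0 kcal/mol: this step lies inside that span. For a next step computed alike expect the barrier at ωB97M-V/def2-TZVP within 1.2 kcal/mol of its barrier at M06-2X/def2-TZVP plus the class's median: eight of ten or more of the counted steps lay inside. If nothing is added, this step's barrier at M06-2X/def2-TZVP is 0.7 kcal/mol off the one at ωB97M-V/def2-TZVP; the class's median added gives a sum of 40.6 kcal/mol, 0.5 kcal/mol away: within the allowance. This step is one of the 96 steps counted.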